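`C[CH:5]=[C:9]=O.CCO[CH:4]=[CH2:3]`

The bonds to make in this step are C5-C3 and C9-C4, and the bonds that change order are C5-C9 and C4-C3: `C[CH:5]=[C:9]=O.CCO[CH:4]=[CH2:3]>>CCO[C@@H:4]1[C:9](=O)[C@@H:5](C)[CH2:3]1`. The step drawn here, read from left to right, is a [2+2] cycloaddition of a ketene with an alkene to a cyclobutanone. Nothing breaks outright. Take the ketene, `C[CH:5]=[C:9]=O`, which is methylketene. C9 is the central carbon of the cumulated unit: it has a double bond to C5 on one side and a double bond to oxygen on the other, and it carries no hydrogen. C5 is the other end of that unit, and it bears one hydrogen and a methyl group. The alkene, `CCO[CH:4]=[CH2:3]`, is ethyl vinyl ether. C3 is its methylene end, with two hydrogens beside the double bond to C4. C4 bears one hydrogen and the ethoxy group, joined through the ether oxygen. The two alkene carbons differ as drawn: one carries a substituent and the other carries none. The drawing pairs C5 of the ketene with C3 of the alkene, and C9 with C4. C5-C3 forms between the methyl-bearing ketene carbon and the methylene end. C9-C4 forms between the carbonyl carbon and the ethoxy-bearing carbon. C5-C9 drops to a single bond. C4-C3 drops to a single bond. The carbon-oxygen double bond at C9 stays as drawn, and the methyl and ethoxy groups take part in no bond change. What is new in `CCO[C@@H:4]1[C:9](=O)[C@@H:5](C)[CH2:3]1` is a four-membered carbon ring of C3, C4, C9 and C5, with C9 as its ketone carbon, the ethoxy group on C4, the methyl group on C5, one hydrogen on each of those two carbons, and C3 as a ring methylene. The drawing fixes a configuration at C4 and at C5. In this class two molecules meet at the saddle point; level, geometries and harmonic frequencies: B3LYP-D3(BJ)/def2-SVP; ideal gases, 298.15 K, 1 atm each; barriers count from the separated molecules. From electronic to Gibbs free energy a barrier adds three changes: zero-point energy, thermal enthalpy, and entropy times minus the temperature. 23.6 kcal/mol in electronic energy, 37.7 kcal/mol in free energy: a correction of +14.1 kcal/mol. Two molecules become one unit at the saddle point, so free motion turns into vibration: the entropy term alone comes to +13.7 kcal/mol. In the 86 reactions counted for this class the median correction is +14.1 kcal/mol, four in five from +12.9 kcal/mol to +14.9 kcal/mol; here it lies inside that range. What to try on a further reaction of the class: add 14.1 kcal/mol, allow a margin of 1.2 kcal/mol; at least four cases in five stayed inside that. 23.6 kcal/mol plus 14.1 kcal/mol makes 37.7 kcal/mol; computed: 37.7 kcal/mol; the gap, 0.0 kcal/mol, lies inside the margin.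

How often such an estimate holds was counted on some computed cases of the class; for further cases it may hold less often.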